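What is in front of me? The first reaction is `C/[CH:10]=[C:13](\C)C[NH:11][CH:8]=O>>C[CH:10]([CH:8]=O)[C:13]1(C)C[NH:11]1`, and the second reaction is `C[C:14](CN[CH:6]([OH:3])[CH2:7]N)=[O:1]>>C[C:14](CN[CH:6]=[O:3])([OH:1])[CH2:7]N`.

I take the first reaction now. I read its left side atom by atom. There is a carbon-carbon double bond between C10 and C13. C10 bears a methyl group and one hydrogen. C13 bears a methyl group and a methylene group. That methylene carbon is bonded to N11. N11 bears one hydrogen and a formyl group, and C8 is the formyl carbon. So one molecule goes in: an alkene and a formamide, joined by a single methylene bridge.

Now the right side. C8 still bears its oxygen and its hydrogen, but its third bond now runs to C10. N11 is bonded to C13 and to the old methylene carbon. Those three atoms make a three-membered ring. C10 bears a methyl group, one hydrogen, the formyl group and C13. C13 bears a methyl group, N11, the ring methylene and C10. Each of these two carbons now carries four different groups.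

I can list the changes now. C8-C10 forms. N11-C13 forms. N11-C8 breaks. C13-C10 drops to a single bond. So two bonds form, one breaks, and the double bond is spent. At the transition state the reacting atoms form a ring of four atoms: C8, C10, C13, N11. I walk round that ring once, and each neighbouring pair is a bond on my list. New at the end are a three-membered ring with nitrogen in it and an aldehyde group on carbon. The alkene and the amide link are gone. Every hydrogen ends on the atom that bore it at the start.

All barriers here stand at ωB97M-V/def2-TZVP on geometries from B3LYP-D3(BJ)/def2-SVP in the gas phase; each barrier is counted from the minimum at the reactant end of the path. Zero-point and thermal terms come from a frequency calculation at B3LYP-D3(BJ)/def2-SVP, at 298.15 K.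

The first reaction's barrier in kcal/mol: electronic energy 69.8; with zero-point energy 68.5; enthalpy 67.6; free energy (harmonic, 1 atm) 70.6; free energy (low modes after Grimme, 1 M) 69.9.

The second drawing is another molecule, and I read it the same way. On the left, C14 bears a methyl group, a methylene group and a double bond to O1. That end is a methyl ketone. The methylene carbon is bonded to a nitrogen with one hydrogen. That nitrogen is bonded to C6. C6 bears one hydrogen, a hydroxyl group made of O3 and H3, and C7. C7 is a methylene carbon, and its other bond runs to an amino group. So C6 carries oxygen and nitrogen on one carbon. One molecule goes in here too: a ketone, a hydroxyl group and two nitrogen atoms in an open chain.

On the right, C14 bears the methyl group, the methylene group, C7 with its amino group, and O1. The former H3 sits on O1, so that oxygen is a hydroxyl group now. C6 bears its hydrogen, the nitrogen and a double bond to O3. That end is a formamide.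

The changes come off the labels. C7-C14 forms. O1-H3 forms. C6-C7 breaks. O3-H3 breaks. C6-O3 rises to a double bond. C14-O1 drops to a single bond. So two bonds form and two break. At the transition state the reacting atoms form a ring of six atoms: C14, O1, H3, O3, C6, C7. Again I walk round it, and each neighbouring pair is on my list. Two things travel in the same step: C7 moves from C6 to C14 with its amino group, and H3 moves from O3 to O1. New at the end are a tertiary alcohol at C14 and a formyl group on nitrogen. The ketone is gone.

For the second reaction, in kcal/mol: 71.1 in electronic energy, 66.3 with zero-point energy, 66.0 as an enthalpy, 67.2 as a free energy (harmonic, 1 atm), 66.8 as a free energy (low modes after Grimme, 1 M).

Each drawing has one molecule on its left and one on its right. From 1 atm to 1 M neither free-energy barrier moves: in each reaction one species becomes one saddle point. Apart from the standard state, the last step moves the first reaction's barrier by -0.7 and the second's by -0.4 kcal/mol: the low modes' treatment after Grimme.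

I put the two drawings next to each other now. A formyl group on nitrogen appears in both: on the left of the first reaction and on the right of the second. Each reaction makes one new carbon-carbon bond. The bond that breaks between heavy atoms joins carbon to nitrogen in the first reaction and carbon to carbon in the second. The first reaction closes a three-membered ring; the second keeps an open chain from left to right. The first reaction counts eight heavy atoms, the second nine.

One or more of the bonds that form or break in the second reaction end at a hydrogen atom, in the first reaction none does; both start from one molecule and end as one; the two are paired because their electronic barriers lie within 5.0 kcal/mol, their heavy atoms within three, they share no molecule and are not of one class. In electronic energy the second reaction's barrier is the higher by 1.3 kcal/mol; in free energy (low modes after Grimme, 1 M) the first reaction's is, by 3.1 kcal/mol: the order has turned round. Zero-point energy changes the first reaction's barrier less the second's by +3.5, the step to enthalpy by -0.6, the step to free energy by +1.8 and the last step by -0.3 kcal/mol: +4.4 kcal/mol in all, from -1.3 kcal/mol in electronic energy to +3.1 kcal/mol in free energy (low modes after Grimme, 1 M); a plus raises the first reaction's barrier against the second's. The largest of the four parts is that of zero-point energy; that step leads in 74 of every 100 pairs of this kind (a hydrogen at the changing bonds in one reaction alone; both from one molecule to one) drawn as this one is, computed alike, in which one step leads at all; what zero-point energy gives, the step to enthalpy takes back in part. Zero-point energy shifts the second reaction's barrier by -4.8 and the first reaction's by -1.3 kcal/mol; 3.5 kcal/mol lies between the two steps, and the lower one is the second reaction's.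

O3-H3 is the hydroxyl bond on C6 of the second reaction as drawn, on the carbon that also bears C7 and the chain nitrogen. The first reaction has eleven modes above 2,500 cm-1 in the reactant and eleven at the saddle point; the second has twelve and eleven; in both the first count equals the number of bonds to hydrogen atoms; O3-H3, the one bond to hydrogen that breaks in the second reaction, stands beside one such mode that is missing at its saddle point; the first reaction has no bond to hydrogen that breaks and keeps every such mode.

In the second drawing H3 ends on O1, and every other hydrogen stays on the atom that bears it. The modes above 2,500 cm-1 move the first reaction's barrier by -0.3 and the second's by -5.4 kcal/mol: the second reaction's part is the lower by 5.1 kcal/mol; all other modes together move the first's by -1.0 and the second's by +0.6 kcal/mol.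

My pair puts a formyl group that leaves nitrogen against a hydroxyl hydrogen that leaves oxygen. As in 79 of 100 pairs of this kind, the reaction with a hydrogen among the atoms whose bonds form or break has the lower zero-point step; this share is counted over all pairs of the kind, and asks only which zero-point step is the lower.

The modes above 2,500 cm-1 are the stretches of the bonds to hydrogen; in the second reaction the hydrogen whose bond breaks has no such stretch at the saddle point, and that stretch's zero-point energy comes off the barrier; all other modes together take back 1.6 kcal/mol of the 5.1 kcal/mol that the modes above 2,500 cm-1 put between the two zero-point steps.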